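What did the forecaster think first on seeing `c1[c:9]([Cl:8])c2c(nc1C#N)n(c(-c1ccc(cc1)N1CCNCC1)c2)C.c1cn[n-:4]c1>>c12n(c(-c3ccc(N4CCNCC4)cc3)cc1[c:9](cc(n2)C#N)-[n:4]1cccn1)C.[Cl-:8]`? It pictured a transition state much like an addition adduct, with the negative charge spread through the ring. The step is an attack of an anionic nucleophile at an aromatic carbon that bears a halogen.

What would let the ring take that charge? The forecaster reasoned that the ring nitrogen para to C9 would be the main activator. It argued that this nitrogen could accept the charge directly. The forecaster thought the cyano group would help by withdrawing strongly, even from its meta position. The fused pyrrole ring was thought to work against this by donating electrons.

And what of the attacking partner? The forecaster expected the pyrazolide to be only a moderate nucleophile, as a stabilised, delocalised anion. It expected ion-dipole contact between the partners to deepen the reference point. The forecaster concluded with a single figure for the barrier.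

What should the two changing bonds look like at the saddle point? The forecaster argued that substantial bonding to the incoming nitrogen would be needed before the ring could accept charge. It expected C9-N4 to be somewhat longer there than its final value. It expected C9-Cl8 to be moderately stretched.

Two things must be settled before any number can be weighed: where it comes from and what it counts. Behind coordinates and energies stands a neural network potential named OrbMol v2. Barriers count from the complex of both partners, as gas-phase electronic energy.

How large is the barrier, then? The calculation shows a barrier of 17.0 kcal/mol. The blind forecast of 17.0 kcal/mol for the barrier came out right to the printed digit. Only one starting arrangement and conformer of the partners was followed.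

What is the energy balance of the step? The two sides differ by a -38.1 kcal/mol reaction energy, from start to end of the path, where the products lie together as one complex.

That leaves the geometry, and a sceptic wants each bond taken on its own. The charges and the Wiberg bond orders are those of GFN2-xTB.

Take C9-N4, the bond that forms. The optimised structures show C9-N4 measuring 1.40 Å at the product end of the path and a C9-N4 distance of 2.01 Å at the saddle point. The guess of 1.85 Å for C9-N4 ended up 0.16 Å too short.

How much bond is present at that distance? The saddle point carries a bond order of 0.37 for C9-N4.

Then comes C9-Cl8, the bond that breaks. How much of it remains at the transition state? Here the computed structure has a bond order of 0.91 for C9-Cl8.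

And how far has it stretched? The geometries give C9-Cl8 of length 1.73 Å in the path's first minimum and a C9-Cl8 distance of 1.77 Å at the transition state. The guess of 2.10 Å for C9-Cl8 proved 0.33 Å too long. The potential approximates ωB97M-V/def2-TZVPD. The energy of the saddle point was lowered by three tenths of a kcal/mol, to agree with DFT on related steps.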